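Look at the groups around the reacting atoms of `Fc1cc(F)cc([C:1]2=[CH:4][CH2:2][C:8](=[O:9])[CH2:5]2)c1`. What sits on C8? The carbonyl oxygen O9 and two ring methylene carbons, C2 and C5. What stands next to those? C2 is bonded to C4, which carries one hydrogen, and C5 is bonded to C1, which carries the difluorophenyl group, with its two fluorines meta to C1. C4 and C1 share the one carbon-carbon double bond of this five-membered ring, so each methylene sits between the carbonyl carbon and one alkene carbon.

Now the reaction as drawn: `Fc1cc(F)cc([C:1]2=[CH:4][CH2:2][C:8](=[O:9])[CH2:5]2)c1>>[O+:9]#[C-:8].Fc1cc(F)cc([C:1]([CH:4]=[CH2:2])=[CH2:5])c1`. What leaves? C8 and O9 leave as carbon monoxide, and the other four ring carbons remain as an open chain. Which bonds must go? Two bonds break, C2-C8 and C5-C8, and nothing new is joined in this step. What happens to the bonds that stay? C2-C4 rises to a double bond, C1-C5 rises to a double bond, and C4-C1 drops to a single bond. C8-O9 goes from the double bond of the ketone to the triple bond of carbon monoxide. So the product chain runs C5, C1, C4, C2: a diene with methylene ends at C5 and C2 and the difluorophenyl group on the inner carbon C1. What about the hydrogens? Each stays on its carbon: C2 and C5 keep two apiece and C4 keeps one. The aryl ring and its carbon-fluorine bonds come through as drawn.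

How high is the saddle point on the way there? No structure was relaxed in a solvent: each number there rests on single points at the gas-phase geometries and is set against the gas phase; energies are electronic, at B3LYP-D3(BJ)/def2-SVP, the barrier counted from the minimum at the reactant end of the path; 0.5 kcal/mol or less counts as about the same. The calculation gives this extrusion a barrier of 54.4 kcal/mol in the gas phase. In acetonitrile the conductor-like model raises the barrier by 2.5 kcal/mol and SMD raises it by 4.5 kcal/mol. In toluene the conductor-like model raises the barrier by 1.4 kcal/mol and SMD raises it by 3.4 kcal/mol. In the conductor-like model the barrier comes out 1.1 kcal/mol higher in acetonitrile than in toluene. Charges are IAO charges. The labelled atoms are the five ring atoms C1, C2, C4, C5 and C8 and the oxygen O9, and at them C2-C8 and C5-C8 break, C2-C4 and C1-C5 rise to double bonds, C4-C1 drops to a single bond and C8-O9 goes to the triple bond of carbon monoxide. The labelled atoms bear 0.40 e less charge, whatever its sign, at the transition state than at the reactant end of the path. Of every 100 steps computed alike whose labelled atoms bear over 0.10 e less charge, signs aside, at the transition state, acetonitrile in the conductor-like model lowers the barrier in 31, leaves it about the same in 36 and raises it in 33: this step is one of the 33 with the higher barrier; in SMD acetonitrile raises this step's barrier.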